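`O=[C:8]1[O:1][CH2:6][C@@H:9]1Cl>>O=[C:8]=[O:1].Cl[CH:9]=[CH2:6]`

`O=[C:8]1[O:1][CH2:6][C@@H:9]1c1ncco1>>O=[C:8]=[O:1].c1coc([CH:9]=[CH2:6])n1`

The two reactions drawn here belong to one class: read from left to right, each is a loss of carbon dioxide from a beta-lactone ([2+2] cycloreversion to an alkene).

What stays the same in both reactions is the four-membered ring of the reactant, a cyclic ester, and what happens to it. Its ring atoms run from the carbonyl carbon C8 to the ring oxygen O1, on to the methylene carbon C6, on to the methine carbon C9, and back to C8; the oxygen outside the ring stays doubly bonded to C8. In each reaction two ring bonds break, C9-C8 and C6-O1. The two remaining ring bonds stay in place, and as drawn C9-C6 rises to a double bond and O1-C8 rises to a double bond. C8 departs with both its oxygen atoms as carbon dioxide, the product common to both reactions, while C6 and C9 remain joined in an alkene. The one group that is changed stands on C9, directly on a ring carbon whose bond to C8 breaks. In the chloro member it is a chlorine atom, and the alkene is a vinyl chloride. In the oxazol-2-yl member it is a five-membered ring holding one nitrogen and one oxygen, attached through the carbon between these two atoms, and the alkene carries that ring.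

A barrier means, for both members, the height above the reactant at its lowest located minimum; all barriers here are electronic energies from one level, B3LYP-D3(BJ)/def2-SVP; gaps of 1.0 kcal/mol or less are left uncalled; the energies in both media rest on the geometries optimised in the gas phase.

For the chloro member the barrier in the gas phase is 41.3 kcal/mol, for the oxazol-2-yl member it is 36.9 kcal/mol: the two lie 4.4 kcal/mol apart, and the oxazol-2-yl member has the lower barrier.

In a conductor-like polarizable continuum model of acetonitrile the barrier is 40.3 kcal/mol for the chloro member and 37.1 kcal/mol for the oxazol-2-yl member, a gap of 3.2 kcal/mol with the oxazol-2-yl member as the lower.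

Set against the gas phase, the conductor-like model of acetonitrile moves the chloro member's barrier by -1.0 kcal/mol and the oxazol-2-yl member's by +0.2 kcal/mol; the oxazol-2-yl member's barrier less the chloro member's makes a gap of -4.4 kcal/mol before the change and of -3.2 kcal/mol after, a move of 1.2 kcal/mol.

Among 196 counted pairs that 106 reactions of the class form, the same change of medium moves a barrier by 4.3 kcal/mol in the median and a pair's gap by 1.4 kcal/mol, sizes without sign; eight of ten gaps move by 3.1 kcal/mol or less; counted over the 151 pairs whose gap is called in the gas phase: the same order in the conductor-like model of acetonitrile in 140, the other order in none, too close to call in 11; the count holds this pair too.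

For a further pair of this class, what the gap is in the gas phase serves as the estimate in the conductor-like model of acetonitrile, and 3.1 kcal/mol is what eight of ten keep within; a barrier by itself moves by 4.3 kcal/mol in the median, at least twice as far as a gap (1.4 kcal/mol); these numbers leave aside how near the continuum model comes to the truth.

This pair's own move of the gap, 1.2 kcal/mol, lies within the 3.1 kcal/mol of eight in ten; the pair's order holds: the oxazol-2-yl member has the lower barrier in the gas phase and in the conductor-like model of acetonitrile.

How often such an estimate holds was counted on some computed cases of the class; for further cases it may hold less often.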